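Trust nothing here that has not been counted. At the reactant end of the path stand two separate molecules, and no bond between them is yet drawn. The step as drawn is `C[N-:4][N+:5]#[C:7]C(F)(F)F.CC[C:3](C)=[S:8]>>CC[C@:3]1(C)[N:4](C)[N:5]=[C:7](C(F)(F)F)[S:8]1`. In the first molecule N4 carries a methyl group and the negative charge, N5 carries the positive charge, and C7, joined to N5 by a triple bond, carries the trifluoromethyl group. In the second, C3 carries a methyl group and an ethyl group and is joined to S8 by a double bond.

As drawn, from left to right, this step is a 1,3-dipolar cycloaddition of a nitrile imine to a thiocarbonyl group.

The drawing demands two new bonds: C7-S8 forms and N4-C3 forms. S8-C3 drops to a single bond. C7-N5 is drawn triple on the left and double on the right. N4-N5 is drawn single on both sides. The product as drawn has a five-membered ring. Walk round it and check: C3, N4, N5, C7, S8, and back to C3. C7 still bears the trifluoromethyl group there, and N4 keeps its methyl group.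

Two yardsticks must be fixed before any number is admitted. Energies are given in electronic energy at B3LYP-D3(BJ)/def2-SVP in the gas phase, unless something else is named, and a barrier is counted from the complex of the two partners. For the bonds, the bond orders are of Wiberg's kind, in the IAO basis.

Where does the transition state lie? The transition state comes at 17% of the stretch of the path in which the bonds change. What separates C7 from S8 there, and N4 from C3? At 17% of the stretch of the path in which the bonds change the electronic energy at B3LYP-D3(BJ)/def2-SVP in the gas phase is 1.8 kcal/mol above the complex of the two partners, with C7-S8 at 2.46 Å (bond order 0.25), N4-C3 at 2.87 Å (0.09). How high is the climb, counted with care? The climb comes out as a barrier of 1.8 kcal/mol in electronic energy above the complex of the two partners at B3LYP-D3(BJ)/def2-SVP in the gas phase. Beside it stands a barrier of 4.2 kcal/mol in electronic energy above the complex of the two partners at ωB97M-V/def2-TZVP//B3LYP-D3(BJ)/def2-SVP in the gas phase.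

Do C7-S8 and N4-C3 change together, or one after the other? Along the path N4-C3 lags behind C7-S8. Where along the stretch does each of them reach its midpoint? C7-S8 is half changed at 31% of the stretch of the path in which the bonds change, and N4-C3 is half changed at 71% of that stretch. The path has a single stage.

Look again at N4, which carries the methyl group, and at C3, which carries the ethyl group and a methyl group. How close do N4 and C3 stand late in the stretch? At 99% of the stretch of the path in which the bonds change the electronic energy at B3LYP-D3(BJ)/def2-SVP in the gas phase is 39.5 kcal/mol below the complex of the two partners, with C7-S8 at 1.79 Å (bond order 0.99), N4-C3 at 1.63 Å (0.87). At 99% of that stretch the path is not yet at its end: the energy there lies 17.8 kcal/mol above the minimum at the product end of the path. The calculation gives a -57.3 kcal/mol reaction energy in electronic energy between the minima at the two ends of the path at B3LYP-D3(BJ)/def2-SVP in the gas phase.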